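In the reactant `C/[C:4](=[CH:2]/[C:5](C(F)(F)F)=[O:1])[O:9][C:3](=O)c1ccco1`, C4 carries a methyl group, C5 carries a trifluoromethyl group, and C2, the carbon between them, carries one hydrogen. C4 is double-bonded to C2 and singly bonded to O9, while C5 is double-bonded to the ketone oxygen O1. O9 links C4 to the carbonyl carbon C3, whose other substituent is a furan ring, attached through the ring carbon next to the furan oxygen. The double bond between C4 and C2 is drawn with O9 and C5 on the same side. The product is `C[C:4](/[CH:2]=[C:5](/C(F)(F)F)[O:1][C:3](=O)c1ccco1)=[O:9]`. The step drawn here, read from left to right, is a 1,5-shift of an acyl group between the two oxygens of an enol ester of a 1,3-dicarbonyl compound.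

The acyl group here consists of C3, its carbonyl oxygen and the furan ring. O1 and O9 stand at the two ends of the chain O1, C5, C2, C4, O9, and C3 is bonded to O9 in the reactant and to O1 in the product. O1-C3 forms and O9-C3 breaks. Along the chain, C5-C2 rises to a double bond and C4-O9 rises to a double bond, while O1-C5 drops to a single bond and C2-C4 drops to a single bond. The bonds to the methyl group, the trifluoromethyl group and the hydrogen on C2 stay as drawn. In the product, C4 is a ketone carbon bearing the methyl group, C5 bears the trifluoromethyl group and the ester oxygen O1, and the new double bond C5-C2 has C4 and O1 on the same side.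

Electronic energies in the gas phase, barriers from the reactant at its lowest located minimum; both levels on geometries from B3LYP-D3(BJ)/def2-SVP. The barrier of this step: 16.3 kcal/mol at B3LYP-D3(BJ)/def2-SVP; 16.8 kcal/mol at B3LYP-D3(BJ)/def2-TZVP; the move, +0.5 kcal/mol. In its class, 208 steps computed alike, the same change comes to -0.1 kcal/mol in the median and to between -0.5 kcal/mol and +0.7 kcal/mol in eight of ten: this step lies inside that span. A small median move, -0.1 kcal/mol: what counts on a next step of this class computed alike is the allowance, 0.8 kcal/mol around the barrier at B3LYP-D3(BJ)/def2-SVP with the median added: it held in eight of ten or more of these steps. On this step itself 16.3 kcal/mol with the median added gives 16.2 kcal/mol, 0.6 kcal/mol from the 16.8 kcal/mol at B3LYP-D3(BJ)/def2-TZVP: within that allowance; with nothing added the two barriers lie 0.5 kcal/mol apart; this step is itself among the 208 steps counted.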